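What has to be made and broken in `COC[C:2]1=[CH:7][C@H:6](c2ccccc2)[N:1]=[N:3][CH2:5]1>>COC[C:2](/[CH:7]=[CH:6]\c1ccccc1)=[CH2:5].[N:1]#[N:3]`?

Start with the bonds. C6-N1 and C5-N3 break. C6-C7 rises to a double bond, C2-C5 rises to a double bond, N3-N1 rises to a triple bond, and C7-C2 drops to a single bond. The step drawn here, read from left to right, is a retro-Diels-Alder loss of dinitrogen from a 3,6-dihydropyridazine to a diene.

Now look at the reactant, atom by atom. Besides the phenyl group, it holds one six-membered ring, and walking round it gives C2, C7, C6, N1, N3, C5 and back to C2. The ring has two double bonds, C2-C7 and N1-N3, and the saturated carbons C6 and C5 link them on either side. C2 carries the methoxymethyl group, joined through its methylene carbon. C7 bears one hydrogen. C6 is the stereocentre of the reactant: it bears the phenyl group and one hydrogen, and it is bonded to N1. C5 is a methylene carbon bonded to N3. The two nitrogens bear nothing beyond their ring neighbours.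

No pair of atoms that is unbonded in the reactant becomes bonded here. The two nitrogens leave as one molecule, `N#N`, and the ring is gone. The carbon fragment is the open chain `[CH2:5]=[C:2](/[CH:7]=[CH:6]\c1ccccc1)COC`, whose new double bonds are C2-C5 and C6-C7. C5 ends as a terminal methylene, and C6 is no longer a stereocentre, with its phenyl group drawn cis to C2 across the C6-C7 double bond.

The geometries come from B3LYP-D3(BJ)/def2-SVP; the barriers, electronic energies in the gas phase, count from the reactant at its lowest located minimum. The barrier of this step: 12.7 kcal/mol at M06-2X/def2-TZVP; 14.5 kcal/mol at ωB97M-V/def2-TZVP; the move, +1.8 kcal/mol. Among the 326 steps of its class computed alike the median move is +1.1 kcal/mol; between +0.9 kcal/mol and +1.5 kcal/mol lie eight of ten: this step lies over the upper end of that span. What to allow for on a next step of this class computed alike: 0.4 kcal/mol around the barrier at M06-2X/def2-TZVP with the class's median added, as in eight of ten or more of these steps. Tried on this step: 13.8 kcal/mol expected, 14.5 kcal/mol found at ωB97M-V/def2-TZVP: off by 0.7 kcal/mol, outside the allowance.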